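`CCC/[C:1](C)=[S+:8]/[O-:6].C[C:3]#[C:9]C(F)F`

Two bonds have to be made, C1-C9 and O6-C3, and none has to be broken in `CCC/[C:1](C)=[S+:8]/[O-:6].C[C:3]#[C:9]C(F)F>>CCC[C@@:1]1(C)[S:8][O:6][C:3](C)=[C:9]1C(F)F`. The step drawn here, read from left to right, is a 1,3-dipolar cycloaddition of a sulfine (a thiocarbonyl oxide) to an alkyne. This sulfine has two forms, and this step starts from the one with the larger group on carbon across from the oxygen; its barrier and reaction energy count from that form alone. The sulfine `CCC/[C:1](C)=[S+:8]/[O-:6]` is a chain of three atoms, C1, S8 and O6. C1 bears a propyl group and a methyl group and is double-bonded to S8; S8 holds the formal positive charge and is singly bonded to O6, which holds the formal negative charge. The alkyne `C[C:3]#[C:9]C(F)F` is unsymmetrical: its triple bond joins C3, which bears a methyl group, to C9, which bears a difluoromethyl group. C1-S8 drops to a single bond, and C9-C3 drops to a double bond. The product `CCC[C@@:1]1(C)[S:8][O:6][C:3](C)=[C:9]1C(F)F` has a new five-membered ring and no formal charges. In that ring C1 is a stereocentre bearing its propyl and methyl groups, S8 and C9; S8 is singly bonded to C1 and O6; C3 bears O6 and its methyl group; and C9 bears C1 and its difluoromethyl group. Gas phase, electronic energies, barriers from the complex of the two partners; the geometries come from B3LYP-D3(BJ)/def2-SVP. +5.5 kcal/mol: by so much this step's barrier moves from B3LYP-D3(BJ)/def2-SVP, 21.5 kcal/mol, to B3LYP-D3(BJ)/def2-TZVP, 27.0 kcal/mol. Of its class 50 steps are computed alike: for them that move has a median of +4.8 kcal/mol, and eight of ten lie between +3.8 kcal/mol and +5.7 kcal/mol: this step lies inside that span. What carries over to a next step computed alike is the barrier at B3LYP-D3(BJ)/def2-SVP plus the class's median, with an allowance of 1.0 kcal/mol, as an estimate of the barrier at B3LYP-D3(BJ)/def2-TZVP: it held in eight of ten or more of these steps. Left as it stands, this step's 21.5 kcal/mol at B3LYP-D3(BJ)/def2-SVP lies 5.5 kcal/mol from its barrier at B3LYP-D3(BJ)/def2-TZVP; with the median added the sum reads 26.3 kcal/mol and misses by 0.7 kcal/mol: within the allowance. The 50 steps counted include this step.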